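Start with the groups at the reacting atoms, and read them off the drawing: `COC(=O)c1cccc([C:6]#[N+:1][S-:3])c1.C[CH:5]=[CH2:4]>>COC(=O)c1cccc([C:6]2=[N:1][S:3][CH2:4][C@@H:5]2C)c1`. As drawn, from left to right, this step is a 1,3-dipolar cycloaddition of a nitrile sulfide to an alkene.

What sits at C6? A benzene ring, and that ring carries a methyl ester group in the meta position relative to C6. C6 is joined to N1 by a triple bond, and N1 is joined to S3. The drawing puts a positive formal charge on N1 and a negative one on S3. This whole molecule is the nitrile sulfide `COC(=O)c1cccc(C#[N+][S-])c1`. And its partner? It is propene, `[CH2:4]=[CH:5]C`. C5 bears a methyl group and one hydrogen, C4 is a methylene end with two hydrogens, and the two are joined by a double bond.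

What do you find on the other side of the arrow? One molecule, `COC(=O)c1cccc([C:6]2=[N:1][S:3][CH2:4][C@@H:5]2C)c1`, with a five-membered ring made of C6, N1, S3, C4 and C5. Two bonds form, C6-C5 and S3-C4. Which bonds are gone? No pair of atoms comes apart in this drawing. C5-C4 drops to a single bond. C6-N1, drawn as a triple bond in the nitrile sulfide, stands as a double bond in the product. N1 and S3 carry no formal charge on this side. C5 now has four different neighbours: its methyl group, its hydrogen, C4 and C6. It is a stereocentre, and the drawing gives its configuration. C4 keeps two hydrogens and has S3 as a new neighbour.

Both levels are run on one set of geometries, from B3LYP-D3(BJ)/def2-SVP; electronic energies in the gas phase are used throughout; a reaction energy is the difference between the separate, relaxed molecules of the two sides. For this step the calculation gives a reaction energy of -45.1 kcal/mol at B3LYP-D3(BJ)/def2-SVP and of -41.8 kcal/mol at B3LYP-D3(BJ)/def2-TZVP; the shift is +3.3 kcal/mol. In this class, with 792 steps counted, the shift has a median of +3.6 kcal/mol, eight of ten from +2.7 kcal/mol to +4.7 kcal/mol; among those counted, this step lies inside that span. For a further step in this class, the estimate of the reaction energy at B3LYP-D3(BJ)/def2-TZVP is the value at B3LYP-D3(BJ)/def2-SVP plus 3.6 kcal/mol, with a margin of 1.1 kcal/mol, that span's farthest reach from its median; what the margin covers is the shift's spread among the counted steps, not the error of either level. On this step: -45.1 kcal/mol plus 3.6 kcal/mol gives -41.5 kcal/mol; at B3LYP-D3(BJ)/def2-TZVP the calculation gives -41.8 kcal/mol, 0.3 kcal/mol away, inside the margin. With the geometries unchanged, a better level, ωB97M-V/def2-TZVP, gives this step a reaction energy of -53.1 kcal/mol.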